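`C[c:3]1[n:11][n:7][cH:10][n:6][n:8]1.FC(F)(F)[CH:1]=[CH2:5]>>C[C@@:3]12[N:11]=[N:7][C@@H:10]([N:6]=[N:8]1)[CH2:5][C@@H:1]2C(F)(F)F`

`C[c:3]1[n:11][n:7][cH:10][n:6][n:8]1.COC(=O)[CH:1]=[CH2:5]>>COC(=O)[C@@H:1]1[C@:3]2(C)[N:11]=[N:7][C@@H:10]([N:6]=[N:8]2)[CH2:5]1`

The two reactions shown share their class: either one, taken from left to right as drawn, is a Diels-Alder reaction of an azine with an alkene or allene.

One group separates the two reactions: the trifluoromethyl member has a trifluoromethyl group on C1, and the methoxycarbonyl member has a methoxycarbonyl group there. The left-hand side of each reaction holds two molecules. The first, common to both members, is a methyl-substituted tetrazine, a six-membered ring of C3, N11, N7, C10, N6 and N8, with the methyl group on C3 and a hydrogen on C10. The second is an alkene with the double bond C1-C5: C1 carries the varied group and a hydrogen, and C5 is a methylene end. The right-hand side of each reaction is one bicyclic molecule, with C3 and C10 as bridgeheads joined by three two-atom bridges: N11-N7, N8-N6 and C1-C5. Two new bonds are present there, C3-C1 and C10-C5. C1-C5 drops to a single bond, as do C3-N8, C3-N11, N6-C10 and N7-C10, while N8-N6 and N11-N7 each rise to a double bond. On both sides of each reaction, the varied group is attached through its own carbon directly to C1, an atom whose bonds change.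

The level B3LYP-D3(BJ)/def2-SVP and the gas phase are common to the four reaction energies; lower means more negative or less positive, and a lower member is named only where the two differ by more than 1.0 kcal/mol; structures are not part of the comparison: reactants and products are those of B3LYP-D3(BJ)/def2-SVP, and so are the harmonic frequencies; one definition serves both members: right-hand side less left-hand side, taken between the separate, relaxed molecules of the two sides; a molecule's zero-point-corrected energy takes in, beside the electronic energy, the energy that its harmonic vibrations keep at absolute zero. In electronic energy, -22.8 kcal/mol is computed as the reaction energy of the trifluoromethyl member, -21.0 kcal/mol as that of the methoxycarbonyl member: a difference of 1.8 kcal/mol, and the trifluoromethyl member lies lower. In the zero-point-corrected energy the reaction energy of the trifluoromethyl member is -18.3 kcal/mol and that of the methoxycarbonyl member -16.5 kcal/mol, so that the trifluoromethyl member lies 1.8 kcal/mol lower. Subtracting the trifluoromethyl member's reaction energy from the methoxycarbonyl member's gives the energy of a formal exchange: the methoxycarbonyl member's reaction forwards, the trifluoromethyl member's backwards. On going from electronic energy to the zero-point-corrected energy the reaction energy of the trifluoromethyl member shifts by +4.5 kcal/mol, the one of the methoxycarbonyl member by +4.5 kcal/mol: the difference stays at +1.8 kcal/mol, the same to the tenth. For this class the count runs over 319 pairs, which draw on 277 reactions: the median shift of a reaction energy is 4.3 kcal/mol in size, the median change of a difference 0.3 kcal/mol; eight in ten differences change by 0.6 kcal/mol or less; a lower member can be named in electronic energy in 233 pairs: in the zero-point-corrected energy the same member is lower in 214, the other in none, and the call is too close in 19; this pair was itself counted for the class. For one more pair from the class, estimate the difference in the zero-point-corrected energy by the one in electronic energy; eight times out of ten the two lie within 0.6 kcal/mol; of the 233 ranked pairs the ranking survives in 214; for a single reaction energy the median shift is 4.3 kcal/mol: at least twice a difference's 0.3 kcal/mol; agreement between the two settings is counted; the accuracy of the harmonic treatment is a separate matter. In this pair the difference is the same to the tenth at both settings, within the rule's 0.6 kcal/mol; the trifluoromethyl member stays the lower member, in electronic energy and in the zero-point-corrected energy.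

How often such an estimate holds was counted on some computed cases of the class; for further cases it may hold less often.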